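`COC(=O)C[C:5]#[N+:3][S-:2].c1cc([C:7]#[CH:4])co1>>COC(=O)C[c:5]1[n:3][s:2][c:7](-c2ccoc2)[cH:4]1`

`CCC[C:5]#[N+:3][S-:2].c1cc([C:7]#[CH:4])co1>>CCC[c:5]1[n:3][s:2][c:7](-c2ccoc2)[cH:4]1`

The two reactions shown share their class: either one, taken from left to right as drawn, is a 1,3-dipolar cycloaddition of a nitrile sulfide to an alkyne.

A single change separates the two reactions: the group on C5 is (methoxycarbonyl)methyl in the (methoxycarbonyl)methyl member and propyl in the propyl member. On the left-hand side of each reaction stand two molecules. One is the nitrile sulfide, a chain in which C5 is triply bonded to N3 and N3 is bonded to S2, with a formal positive charge on N3 and a formal negative charge on S2. The other, the same in both members, is an alkyne whose C4 carries a hydrogen and whose C7 carries a furan ring. On the right-hand side stands one molecule, with a five-membered ring of one sulfur, one nitrogen and three carbons, and with no formal charges. Two bonds form, in both members alike: C5-C4 closes one edge of that ring and S2-C7 closes the other. No bond is gone as drawn, but C5-N3 and C4-C7, triple on the left-hand side, are ring bonds on the right-hand side. The changed group sits on C5 on both sides, so it stands on an atom whose bonds change. In the (methoxycarbonyl)methyl member a methylene carbon stands between C5 and the ester group; in the propyl member an unbranched chain of three carbons is attached to C5.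

Either member's reaction energy is a difference between the separate, relaxed molecules of the two sides: right-hand side less left-hand side; what is compared throughout is the electronic reaction energy in the gas phase; the structures of reactants and products were optimised once, at B3LYP-D3(BJ)/def2-SVP, and both levels use them; a difference of 1.0 kcal/mol or less is too close to call; above that, the lower reaction energy is the more negative or less positive one.

At B3LYP-D3(BJ)/def2-SVP, -84.1 kcal/mol is computed as the reaction energy of the (methoxycarbonyl)methyl member, -80.2 kcal/mol as that of the propyl member: a difference of 3.9 kcal/mol, and the (methoxycarbonyl)methyl member lies lower.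

At B3LYP-D3(BJ)/def2-TZVP the reaction energy of the (methoxycarbonyl)methyl member is -81.1 kcal/mol and that of the propyl member -77.3 kcal/mol; the difference comes to 3.8 kcal/mol, and the lower value belongs to the (methoxycarbonyl)methyl member.

Run the propyl member's reaction forwards and the (methoxycarbonyl)methyl member's backwards, on paper: the energy of that exchange is the propyl member's reaction energy less the (methoxycarbonyl)methyl member's.

The shifts from B3LYP-D3(BJ)/def2-SVP to B3LYP-D3(BJ)/def2-TZVP are +3.0 kcal/mol (the (methoxycarbonyl)methyl member) and +2.9 kcal/mol (the propyl member); the difference was +3.9 kcal/mol and becomes +3.8 kcal/mol: a change of 0.1 kcal/mol.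

The count for this class covers 363 pairs built from 281 reactions: a reaction energy shifts by 2.7 kcal/mol in the median, a difference by 0.3 kcal/mol (sizes only); eight in ten differences change by 0.7 kcal/mol at most; of 186 pairs with a lower member at B3LYP-D3(BJ)/def2-SVP, that member is still the lower at B3LYP-D3(BJ)/def2-TZVP in 179, the other one in none, and the call is too close in 7; this pair was itself counted.

Given a further pair from this class, the difference at B3LYP-D3(BJ)/def2-SVP is kept as the estimate at B3LYP-D3(BJ)/def2-TZVP, with 0.7 kcal/mol either way covering eight cases out of ten; of the 186 ranked pairs the ranking survives in 179; the 0.3 kcal/mol of a difference compares with 2.7 kcal/mol for a reaction energy on its own: at least double; the counts compare one setting with the other and give no verdict on either level.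

Carried over unchanged, this pair's difference would be off by 0.1 kcal/mol, within the 0.7 kcal/mol allowed; at B3LYP-D3(BJ)/def2-SVP as at B3LYP-D3(BJ)/def2-TZVP, the lower reaction energy belongs to the (methoxycarbonyl)methyl member.

How often such an estimate holds was counted on some computed cases of the class; for further cases it may hold less often.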